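`C[C:7]1(C)[C:6](=O)[O:1][C@@H:5]1C=O`

Two methyl groups sit on C7, a hydrogen and an aldehyde group sit on C5, and C6 carries a carbonyl oxygen, all as drawn in `C[C:7]1(C)[C:6](=O)[O:1][C@@H:5]1C=O>>C[C:7](C)=[CH:5]C=O.O=[C:6]=[O:1]`. As drawn, from left to right, this step is a loss of carbon dioxide from a beta-lactone ([2+2] cycloreversion to an alkene).

The reactant `C[C:7]1(C)[C:6](=O)[O:1][C@@H:5]1C=O` is built around a four-membered ring of three carbons and one oxygen. Going round that ring, C7 is bonded to C6, C6 to O1, O1 to C5, and C5 to C7. C7 bears no hydrogen: its two remaining bonds go to the methyl groups. C6 is the carbonyl carbon of the ring ester, and O1 is the ester oxygen, which links C6 to C5. C5 is the one stereocentre of the molecule. The aldehyde group on C5 stands outside the ring, and its carbon-oxygen double bond is not among the bonds that change.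

Two ring bonds break, and they lie opposite each other: C7-C6 breaks and C5-O1 breaks. C7-C5 rises to a double bond, and O1-C6 rises to a double bond. The products are `C[C:7](C)=[CH:5]C=O` and `O=[C:6]=[O:1]`. The first is an unsaturated aldehyde: its new double bond has the two methyl groups on C7, and the hydrogen and the aldehyde group on C5, where the stereocentre is gone. The second is carbon dioxide, in which C6 now bears two doubly bonded oxygens, O1 among them. At the saddle point of this step, the aldehyde's carbonyl group lies s-cis to the forming C7-C5 double bond.

Gas phase, electronic energies, barriers from the reactant at its lowest located minimum; the geometries come from B3LYP-D3(BJ)/def2-SVP. This step's barrier reads 40.5 kcal/mol at B3LYP-D3(BJ)/def2-SVP and 39.2 kcal/mol at B3LYP-D3(BJ)/def2-TZVP, a move by -1.3 kcal/mol. Of its class 167 steps are computed alike: for them that move has a median of -3.1 kcal/mol, and eight of ten lie between -3.9 kcal/mol and -2.3 kcal/mol: this step lies over the upper end of that span. In eight of ten or more of these steps the class's median, added to the barrier at B3LYP-D3(BJ)/def2-SVP, gave the barrier at B3LYP-D3(BJ)/def2-TZVP to within 0.8 kcal/mol: on a next step of the class computed alike allow for that much. This step's own sum, 37.4 kcal/mol, misses its barrier at B3LYP-D3(BJ)/def2-TZVP by 1.8 kcal/mol: more than the allowance; taken as it is, the barrier at B3LYP-D3(BJ)/def2-SVP misses that at B3LYP-D3(BJ)/def2-TZVP by 1.3 kcal/mol; this step is one of the 167 steps counted.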